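What does the step `C[CH2:4][C:5](O)(O)[NH2:3]>>O[C:5](O)=[NH:3].C[CH3:4]` do at its reacting atoms, and how high is its barrier? In the reactant `C[CH2:4][C:5]([NH2:3])(O)O`, C5 carries two hydroxyl groups and the amino group of N3, and its fourth bond runs to C4. C4 is a methylene carbon with a methyl group on it, so C5 stands at the end of a chain of three carbons and bears no hydrogen of its own. N3 bears two hydrogens, and H3 is one of them. The products as drawn are `N=C(O)O` and `CC`, and every species is drawn neutral, with no formal charge on any atom. By its class are meant the steps of two public data sets, computed anew, that share its pattern of bonds formed, broken and changed in order between the same elements.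

The step takes one molecule to two. H3 is the atom that changes partner: N3-H3 breaks and C4-H3 forms. The chain comes apart at C5, where C5-C4 breaks. C5-N3 rises to a double bond. These four bonds link four atoms, H3, N3, C5 and C4, and at the saddle point the reacting atoms form a ring of four atoms. The two hydroxyl groups on C5, the methyl group on C4 and the second hydrogen on N3 keep their bonds on both sides of the arrow, and they stand beside the reacting atoms as spectators of the bond list. What is new in the products is the double bond between C5 and N3, which gives C5 three neighbours, and the bond from C4 to H3, which gives ethane, with three hydrogens and a methyl group on C4.

On geometries from B3LYP-D3(BJ)/def2-SVP throughout: electronic energies in the gas phase, with barriers from the minimum at the reactant end of the path. This step's barrier reads 88.7 kcal/mol at B3LYP/def2-SVP and 88.5 kcal/mol at B3LYP-D3(BJ)/def2-SVP, a move by -0.2 kcal/mol. Its class, 175 steps computed alike, has a median of 0.0 kcal/mol for that change, with eight of ten from -0.5 kcal/mol to +0.6 kcal/mol: this step lies inside that span. Between B3LYP/def2-SVP and B3LYP-D3(BJ)/def2-SVP the class's median move is small, 0.0 kcal/mol: on a next step of this class computed alike it is the allowance that counts: 0.6 kcal/mol around the barrier at B3LYP/def2-SVP with the median added, as in eight of ten or more of these steps. This step's own sum, 88.7 kcal/mol, misses its barrier at B3LYP-D3(BJ)/def2-SVP by 0.2 kcal/mol: within the allowance; without the median added the miss is 0.2 kcal/mol; this step is itself among the 175 steps counted.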